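`CC(C)(C)[N+:8](=[CH2:6])[O-:3].N#C/[CH:2]=[CH:1]/C#N`

I have two bonds to make, C6-C2 and O3-C1, in `CC(C)(C)[N+:8](=[CH2:6])[O-:3].N#C/[CH:2]=[CH:1]/C#N>>CC(C)(C)[N:8]1[CH2:6][C@@H:2](C#N)[C@H:1](C#N)[O:3]1`. I see no bond that is lost altogether. C6-N8 drops to a single bond. C2-C1 drops to a single bond. N8-O3 is drawn single on both sides. As drawn, from left to right, this step is a 1,3-dipolar cycloaddition of a nitrone to an alkene.

I read the partners next. In `[CH2:6]=[N+:8]([O-:3])C(C)(C)C`, N8 carries the tert-butyl group, O3 and the methylene carbon C6. N8 has the formal plus charge and O3 the formal minus charge. In `N#C/[CH:2]=[CH:1]/C#N`, C1 and C2 are joined by the double bond, and each of them carries one cyano group. The two cyano groups stand trans across that double bond.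

Now the other side, `CC(C)(C)[N:8]1[CH2:6][C@@H:2](C#N)[C@H:1](C#N)[O:3]1`. C6 is bound to C2 and O3 is bound to C1, so a ring closes. The drawn product has a ring of five atoms. It runs N8, C6, C2, C1, O3 and back to N8. C6 has N8, C2 and two hydrogens. C2 has C6, C1, a cyano group and one hydrogen. C1 has O3, C2, a cyano group and one hydrogen. N8 has the tert-butyl group, C6 and O3. Both C1 and C2 are stereocentres as drawn. The product carries no formal charge.

That is all the drawings give me. Now I need numbers, and I fix the terms. Unless something else is named, barriers are counted from the complex of the two partners and given in electronic energy, in the gas phase, at B3LYP-D3(BJ)/def2-SVP. The bond orders are of Wiberg's kind, in the IAO basis and the charges are IAO charges.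

I keep my eye on the pairs C6 and C2, O3 and C1. 24% of the way along the stretch of the path in which the bonds change, the electronic energy at B3LYP-D3(BJ)/def2-SVP in the gas phase lies 6.4 kcal/mol above the complex of the two partners; C6-C2 measures 2.44 Å (bond order 0.17), O3-C1 measures 2.24 Å (0.18).

Where does the transition state lie? 52% of the stretch of the path in which the bonds change lies before the transition state.

Is it early or late? Early or late is judged here by the bond orders: on average the two forming bonds have come 44% of their way at the transition state (early under 40%, late over 60%), which makes it central; the place on the way, in per cent of the stretch, is a second measure.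

How high is it? The calculation gives a 10.9 kcal/mol barrier at B3LYP-D3(BJ)/def2-SVP in the gas phase, in electronic energy, above the complex of the two partners. Beside it, the computed value from the second level is a 12.7 kcal/mol barrier at ωB97M-V/def2-TZVP//B3LYP-D3(BJ)/def2-SVP in the gas phase, in electronic energy, above the complex of the two partners.

Along the path the bonds change in one stage.

Now I return to C6-C2 and O3-C1 once more. 99% of the way along the stretch of the path in which the bonds change, the electronic energy at B3LYP-D3(BJ)/def2-SVP in the gas phase lies 8.9 kcal/mol below the complex of the two partners; C6-C2 measures 1.60 Å (bond order 0.91), O3-C1 measures 1.53 Å (0.88). The path goes on beyond the point at 99% of that stretch: the energy there is still 4.6 kcal/mol above the minimum at the product end of the path. The computed step has a reaction energy of -13.5 kcal/mol at B3LYP-D3(BJ)/def2-SVP in the gas phase, in electronic energy, between the minima at the two ends of the path.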